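What sits on the reacting atoms of `CC(=O)O/[CH:4]=[CH:3]/[CH:6]=[CH2:1].C[C:7]#[C:9]C#N>>CC(=O)O[C@@H:4]1[CH:3]=[CH:6][CH2:1][C:9](C#N)=[C:7]1C`? C4 carries the oxygen of the acetate ester, and C1 is a plain methylene end. On the alkyne, C7 bears a methyl group and C9 a cyano group. Two bonds form, C1-C9 and C4-C7, and the ring drawn in the product has six atoms. C3-C6 rises to a double bond, while C1-C6 and C3-C4 drop to single bonds. The alkyne's triple bond becomes a ring double bond.

As drawn, from left to right, this step is a Diels-Alder reaction with an alkyne as the dienophile.

What could be guessed from this alone? The forecaster reasoned that the oxygen on C4 would push electron density into the diene. It reasoned that the cyano group would pull density from the alkyne, and that this pairing should ease the addition. Other features were expected to work against that. The forecaster argued that joining C4 to C7 would leave the largest coefficients of the partners unmatched. The methyl group on C7 should stand in the way of the forming C4-C7 bond. Bending the linear alkyne unit should cost something as well. The barrier would then land a bit above that of a strongly matched case. For the overall energy, the forecaster thought the weak second pi bond of the alkyne would make the step run steeply downhill. It expected a further benefit from the nitrile conjugated on the ring double bond.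

Before any figure can be trusted, its terms must be fixed: here the level is ωB97M-V/def2-TZVP//B3LYP-D3(BJ)/def2-SVP in the gas phase, energies are told in electronic energy and a barrier is measured from the separated molecules, save where something else is named. How high, then, is the saddle point? The calculation finds a barrier that comes to 21.2 kcal/mol in electronic energy above the separated molecules at ωB97M-V/def2-TZVP//B3LYP-D3(BJ)/def2-SVP in the gas phase. The blind forecast of 23.0 kcal/mol for the barrier in electronic energy above the separated molecules at ωB97M-V/def2-TZVP//B3LYP-D3(BJ)/def2-SVP in the gas phase lies 1.8 kcal/mol over the calculated value and counts as a hit.

Does that figure stay put under another method? The barrier in electronic energy above the separated molecules in the gas phase, always with the saddle point and the minima on both sides as optimised at B3LYP-D3(BJ)/def2-SVP, comes to 15.9 kcal/mol at B3LYP-D3(BJ)/def2-SVP, 25.3 kcal/mol at B3LYP/6-31G(d), 19.5 kcal/mol at M06-2X/6-311+G(d,p) and 21.2 kcal/mol at ωB97M-V/def2-TZVP. Two shifts against the geometry's own method need stating. Set against B3LYP-D3(BJ)/def2-SVP, B3LYP/6-31G(d)//B3LYP-D3(BJ)/def2-SVP raises the barrier, counted from the separated molecules, by 9.4 kcal/mol; both barriers are in electronic energy in the gas phase. For the remaining comparison, set against B3LYP-D3(BJ)/def2-SVP, M06-2X/6-311+G(d,p)//B3LYP-D3(BJ)/def2-SVP raises the barrier, counted from the separated molecules, by 3.6 kcal/mol; both barriers are in electronic energy in the gas phase.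

What of a surrounding medium? The barrier, counted from the separated molecules, moves by 0.4 kcal/mol on the way from the gas phase into a conductor-like polarizable continuum model of acetonitrile, at B3LYP-D3(BJ)/def2-SVP, in electronic energy: the two values count as about the same. Next, the barrier, counted from the separated molecules, moves by 0.1 kcal/mol on the way from the gas phase into the SMD (solvation model based on density) continuum model of acetonitrile, at B3LYP-D3(BJ)/def2-SVP, in electronic energy: the two values count as about the same. Now the other solvent: the barrier, counted from the separated molecules, moves by 0.2 kcal/mol on the way from the gas phase into a conductor-like polarizable continuum model of toluene, at B3LYP-D3(BJ)/def2-SVP, in electronic energy: the two values count as about the same. Finally, the barrier, counted from the separated molecules, moves by 0.7 kcal/mol on the way from the gas phase into the SMD (solvation model based on density) continuum model of toluene, at B3LYP-D3(BJ)/def2-SVP, in electronic energy: the two values count as about the same.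

Where does the step lead? The path ends with a -60.8 kcal/mol reaction energy in electronic energy between the minima at the two ends of the path at ωB97M-V/def2-TZVP//B3LYP-D3(BJ)/def2-SVP in the gas phase. The geometry's own method returns a -57.1 kcal/mol reaction energy in electronic energy between the minima at the two ends of the path at B3LYP-D3(BJ)/def2-SVP in the gas phase. A third figure is a -63.1 kcal/mol reaction energy in electronic energy between the separate, relaxed molecules of the two sides at ωB97M-V/def2-TZVP//B3LYP-D3(BJ)/def2-SVP in the gas phase. The blind forecast of -50.0 kcal/mol for the reaction energy in electronic energy between the separate, relaxed molecules of the two sides at ωB97M-V/def2-TZVP//B3LYP-D3(BJ)/def2-SVP in the gas phase lies 13.1 kcal/mol over the calculated value.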